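Both members share one skeleton, written for the methyl member as `C=[C:3]([C:7](C)=O)/[C:2](C)=[N:4]/C>>C=[C:3]=[C:2](C)[N:4](C)[C:7](C)=O` and for the amino member as `C=[C:3]([C:7](C)=O)/[C:2](N)=[N:4]/C>>C=[C:3]=[C:2](N)[N:4](C)[C:7](C)=O`. An acetyl group hangs from C3 through its carbonyl carbon C7, C3 also bears a terminal methylene group, and C2 links C3 to the imine nitrogen N4, which carries a methyl group. In the step the C7-N4 bond forms and the C7-C3 bond breaks. The C2-C3 bond rises to a double bond, and the C2-N4 bond drops to a single bond. C3 becomes the central carbon of an allene, and the reacting atoms C3, C2, N4 and C7 form a ring of four atoms at the transition state. The one change sits on C2: a methyl group in one member, an amino group in the other. C2 is the direct neighbour of both N4 and C3 and belongs to the ring of four atoms.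

The forecaster reasoned that the amino lone pair would push electron density through C2 onto N4. It reasoned that N4 would then attack C7 more readily and that the positive charge building on N4 would be stabilised. The forecaster thought that the negative character gathering on C3 could be taken up through the emerging C2-C3 double bond. The reactant was mistakenly expected to draw no offsetting benefit from the amino group, whose lone pair in fact stabilises it through amidine resonance.

For the energies, what follows is electronic energy at ωB97M-V/def2-TZVP on geometries from B3LYP-D3(BJ)/def2-SVP in the gas phase wherever nothing else is named, with each barrier counted from the minimum at the reactant end of the path. On the barriers: the blind forecast that the amino member would have the lower barrier does not hold: the barrier in electronic energy above the minimum at the reactant end of the path at ωB97M-V/def2-TZVP//B3LYP-D3(BJ)/def2-SVP in the gas phase for the methyl member, 45.7 kcal/mol, and that for the amino member, 45.1 kcal/mol, are about the same. Put as a difference, the barrier in electronic energy above the minimum at the reactant end of the path at ωB97M-V/def2-TZVP//B3LYP-D3(BJ)/def2-SVP in the gas phase of the amino member and that of the methyl member lie 0.6 kcal/mol apart, which counts as about the same.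

The transition states come next, and bond orders are Wiberg bond orders in the IAO basis and charges are IAO charges, at B3LYP-D3(BJ)/def2-SVP. At the nitrogen that receives the acetyl group, the charge on N4 at the transition state of the methyl member, -0.10 e, is more positive than that at the transition state of the amino member, -0.16 e. At the carbon that releases it, the charge on C3 at the transition state of the amino member, -0.21 e, is more negative than that at the transition state of the methyl member, -0.16 e. Beyond these two atoms, the two members are about the same in the mean share of their change in bond order that the two forming and breaking bonds have made, the charge on C7 and the synchronicity, all at the transition state. As for the place on the path, the transition state is late in both members. At the end of the step, the reaction energy in electronic energy between the minima at the two ends of the path at ωB97M-V/def2-TZVP//B3LYP-D3(BJ)/def2-SVP in the gas phase for the methyl member, 5.1 kcal/mol, is lower than that for the amino member, 14.1 kcal/mol. With the geometry's own method the calculation gives a barrier of 43.0 kcal/mol in electronic energy above the minimum at the reactant end of the path at B3LYP-D3(BJ)/def2-SVP in the gas phase for the methyl member. The counterpart is a barrier of 42.2 kcal/mol in electronic energy above the minimum at the reactant end of the path at B3LYP-D3(BJ)/def2-SVP in the gas phase for the amino member.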